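A: In `C[SiH:4](C)[C@H:1]1[CH:7]=[CH:9][CH:3]=[C:8]1Cl>>C[SiH:4](C)[C@@:8]1(Cl)[CH:1]=[CH:7][CH:9]=[CH:3]1` the silicon has to make Si4-C8 and break Si4-C1.

B: What happens to the ring around them?

A: C1-C7 rises to a double bond and C3-C9 rises to a double bond, while C8-C3 drops to a single bond and C9-C7 drops to a single bond. The ring has five carbons on both sides. In the reactant C1 carries the dimethylsilyl group and a hydrogen; in the product C8 carries the dimethylsilyl group and the chlorine.

B: What do we call this step?

A: As drawn, from left to right, this step is a [1,5]-sigmatropic shift of a silyl group around a cyclopentadiene ring.

B: Where do the geometries come from?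

A: The saddle point and the minima on both sides were optimised at B3LYP-D3(BJ)/def2-SVP, and every other level is a single point on those geometries.

B: Then two questions stand open. How high is the barrier at the geometry's own level, and how far does the number differ at the other levels?

A: For a start, what follows is electronic energy at B3LYP-D3(BJ)/def2-SVP in the gas phase wherever nothing else is named, with each barrier counted from the reactant at its lowest located minimum. The calculation arrives at a barrier in electronic energy above the reactant at its lowest located minimum at B3LYP-D3(BJ)/def2-SVP in the gas phase that comes to 18.8 kcal/mol.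

B: What do the two levels on the second basis set give?

A: The first of them has a barrier in electronic energy above the reactant at its lowest located minimum at B3LYP/6-31G(d)//B3LYP-D3(BJ)/def2-SVP in the gas phase that comes to 18.9 kcal/mol. The second has a barrier in electronic energy above the reactant at its lowest located minimum at B3LYP-D3(BJ)/6-31G(d)//B3LYP-D3(BJ)/def2-SVP in the gas phase that comes to 18.6 kcal/mol.

B: And the two remaining levels?

A: One keeps the basis set of the geometry and yields a barrier in electronic energy above the reactant at its lowest located minimum at PBE0-D3(BJ)/def2-SVP//B3LYP-D3(BJ)/def2-SVP in the gas phase that comes to 16.7 kcal/mol. The other yields a barrier in electronic energy above the reactant at its lowest located minimum at ωB97X-D/def2-TZVP//B3LYP-D3(BJ)/def2-SVP in the gas phase that comes to 18.5 kcal/mol.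

B: Now the reaction energies, in the same order. What separates the two sides?

A: The geometry's own level has a 4.5 kcal/mol reaction energy in electronic energy between the separate, relaxed molecules of the two sides at B3LYP-D3(BJ)/def2-SVP in the gas phase. Next comes a 3.9 kcal/mol reaction energy in electronic energy between the separate, relaxed molecules of the two sides at B3LYP/6-31G(d)//B3LYP-D3(BJ)/def2-SVP in the gas phase, and then a 3.8 kcal/mol reaction energy in electronic energy between the separate, relaxed molecules of the two sides at B3LYP-D3(BJ)/6-31G(d)//B3LYP-D3(BJ)/def2-SVP in the gas phase. The remaining two levels carry a 5.3 kcal/mol reaction energy in electronic energy between the separate, relaxed molecules of the two sides at PBE0-D3(BJ)/def2-SVP//B3LYP-D3(BJ)/def2-SVP in the gas phase and a 5.0 kcal/mol reaction energy in electronic energy between the separate, relaxed molecules of the two sides at ωB97X-D/def2-TZVP//B3LYP-D3(BJ)/def2-SVP in the gas phase.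

B: Back to the barrier. How far does each level stand from the geometry's own level? Begin with the second basis set.

A: Going from B3LYP-D3(BJ)/def2-SVP to B3LYP/6-31G(d)//B3LYP-D3(BJ)/def2-SVP, in electronic energy in the gas phase, moves the barrier, counted from the reactant at its lowest located minimum, by 0.1 kcal/mol, which counts as about the same (this shift includes the effect of dropping the dispersion correction). On the same basis set, going from B3LYP-D3(BJ)/def2-SVP to B3LYP-D3(BJ)/6-31G(d)//B3LYP-D3(BJ)/def2-SVP, in electronic energy in the gas phase, moves the barrier, counted from the reactant at its lowest located minimum, by 0.2 kcal/mol, which counts as about the same.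

B: And the level that keeps the basis set of the geometry?

A: Going from B3LYP-D3(BJ)/def2-SVP to PBE0-D3(BJ)/def2-SVP//B3LYP-D3(BJ)/def2-SVP, in electronic energy in the gas phase, lowers the barrier, counted from the reactant at its lowest located minimum, by 2.1 kcal/mol.

B: What about the one that remains?

A: Going from B3LYP-D3(BJ)/def2-SVP to ωB97X-D/def2-TZVP//B3LYP-D3(BJ)/def2-SVP, in electronic energy in the gas phase, moves the barrier, counted from the reactant at its lowest located minimum, by 0.3 kcal/mol, which counts as about the same.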